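Start at one single bond, the axis that joins one ring to another; everything here happens around it. Here is the first molecule, `Fc1c[cH:3][c:4](-[n:2]2[c:1](=[O:10])c3cnn(-c4ccccc4)c3n[c:8]2[CH3:6])[c:7]([F:5])c1`, case A. Its axis is N2-C4: N2 sits in a six-membered ring with two nitrogens, fused to a five-membered ring, and C4 belongs to a benzene ring carrying two fluorines. Here is the second, `Cc1c[cH:11][c:14](-[c:13]2[c:15]([F:16])cc3c(=O)c(C(=O)O)cn(C4CC4)c3[c:18]2F)[c:12](C)n1`, case B. Its axis is C13-C14: C13 lies in the benzene ring of a fused pair of six-membered rings, and C14 lies in a pyridine ring. What do the two share? In each the step is a biaryl-type turn through the plane. Each axis joins two six-membered rings, and each end of it has two ring neighbours, which gives you four flanking atoms to watch. The difference at the axis lies in its own atoms: case A has a ring nitrogen at one end and a carbon at the other, and case B has carbon at both ends. The neural network potential OrbMol v2 supplied geometries and energies. Take case A first. What flanks its axis? Around N2-C4 of case A, C1 bears a carbonyl oxygen, C8 bears a methyl group, C3 bears a hydrogen and C7 bears a fluorine. Now turn the benzene ring until both rings share one plane, and watch the edges meet. At the transition state C8 of case A faces C3 and C1 faces C7. The twist of one ring against the other of case A moves from about 80° through 4° in the transition state to about 80°, and at the transition state the dihedral angle C8-N2-C4-C7 of case A comes to -179°. Look along each edge in turn. Where C8 of case A passes C3, H6···H3 closes to 2.05 Å at the transition state, and on the edge where C1 of case A faces C7, the closest contact at the saddle point is O10···F5 at 2.43 Å. H6 is one of the methyl hydrogens. Then check the axis and the ring angle at its far end. N2-C4 of case A is 1.43 Å at all three points. At the transition state the angle N2-C4-C3 of case A comes to 120°; it is 121° in the first minimum and 121° in the second minimum. Case B runs the same way, with its own cast. Which atoms guard this axis? Around C13-C14 of case B, C18 bears a fluorine, C15 bears a fluorine, C11 bears a hydrogen and C12 bears a methyl group. The pyridine ring turns against the fused pair in the same manner. At the transition state C15 of case B faces C11 and C18 faces C12. The twist about C13-C14 of case B moves from about 60° through 3° in the transition state to about 65°. Read one edge. Where C15 of case B passes C11, the nearest approach is F16···H11 at 1.87 Å. The potential was fitted to ωB97M-V/def2-TZVPD. What does each passage cost? Gas-phase electronic energy is meant, measured from the starting form. One route reaches a saddle point 29.4 kcal/mol above the start for case A, and the other makes a climb of 22.8 kcal/mol to the saddle point for case B. One starting conformer of each molecule was followed. How do the two ends of each path compare? End minus start of case A is 0.0 kcal/mol, too little to call one the lower, and the end minus the start of case B is 0.5 kcal/mol, too little to call one the lower. Each molecule has a single located transition state here, and others may exist. Which barrier stands taller? Case A has the higher barrier, 6.6 kcal/mol above that of case B. Now look past the axes: case A carries a phenyl group on its five-membered ring, and case B carries a carboxylic acid group and a cyclopropane ring. The molecules differ in more than the groups beside the axis.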